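A: Both paths start from a four-membered ring, and each breaks one bond. Here is the E-alkene path as drawn: `C[C@@H:7]1[C:3](=O)[CH:8]=[C:6]1c1ncco1>>C/[CH:7]=[C:6](/c1ncco1)[CH:8]=[C:3]=O`.

B: Walk me round the ring.

A: C7 carries the methyl group and is joined to the carbonyl carbon C3. C3 is joined to C8, C8 is double-bonded to C6, and C6 carries the oxazole ring and links back to C7.

B: Which bond goes, and what happens to its neighbours?

A: C3-C7 breaks. C3-C8 rises to a double bond, and C3 now stands between C8 and the oxygen as the centre of a ketene. C6-C7 rises to a double bond. C8-C6 drops to a single bond. The ring has become an open chain: methyl carbon, C7, C6, C8, C3, oxygen, with the oxazole ring still on C6.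

B: Then the bonds give no fork. Both paths make and break exactly these. Where do they part?

A: In the name of the new alkene at C6-C7. The E-alkene path ends at `C/C=C(\C=C=O)c1ncco1`. The Z-alkene path is drawn as `C[C@H:7]1[C:3](=O)[CH:8]=[C:6]1c1ncco1>>C/[CH:7]=[C:6](\c1ncco1)[CH:8]=[C:3]=O`, and it ends at `C/C=C(/C=C=O)c1ncco1`. The reactants in the two drawings are mirror images, but either enantiomer can take either path.

B: That leaves two questions. Where along the path does each transition state stand? And which path has the lower barrier, and by how much?

A: Take position along the path, and fix the terms for it: by bond order is meant the Wiberg bond order in the IAO basis, by charge the IAO charge, at B3LYP-D3(BJ)/def2-SVP. With those terms, the transition state is central in both paths.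

B: Now the heights.

A: They need a convention too: the level is ωB97M-V/def2-TZVP//B3LYP-D3(BJ)/def2-SVP in the gas phase and the energies are given in electronic energy, unless something else is named; a barrier is counted from the reactant at its lowest located minimum. Comparing the two saddle points, going from the Z-alkene path to the E-alkene path raises the barrier in electronic energy above the reactant at its lowest located minimum at ωB97M-V/def2-TZVP//B3LYP-D3(BJ)/def2-SVP in the gas phase by 3.7 kcal/mol, from 28.6 kcal/mol to 32.3 kcal/mol. As a verdict from these barriers, the Z-alkene path is favoured over the E-alkene path, of the paths computed.

B: Let us look inside the two transition states. How far has C3-C7 come on each path, and what charges do C3 and C7 carry there?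

A: Setting the two side by side, the two paths are about the same in the share of its change in bond order that C3-C7 has made, the charge on C3 and the charge on C7, all at the transition state.

B: Then look at the ends of the paths. The two products have the same connectivity and differ in the name of one alkene. How do their reaction energies compare?

A: Counting from reactant to product, the reaction energy in electronic energy between the reactant and the product, each at its lowest located minimum at ωB97M-V/def2-TZVP//B3LYP-D3(BJ)/def2-SVP in the gas phase on the E-alkene path, -1.4 kcal/mol, is lower than that on the Z-alkene path, 0.6 kcal/mol.

B: One comparison remains. What do the barriers look like with the method behind the geometries?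

A: With that method, the barrier in electronic energy above the reactant at its lowest located minimum at B3LYP-D3(BJ)/def2-SVP in the gas phase on the E-alkene path, 29.3 kcal/mol, is higher than that on the Z-alkene path, 25.3 kcal/mol.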